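One position varies in this case: the group carried by the methylene carbon next to the aldehyde carbon of the carbonyl partner. Five groups are tried there, namely difluoromethyl, 2-furyl, methoxycarbonyloxy, 3-furyl and fluoro. The other partner stays the same throughout: the furan `CC(=O)N[c:6]1o[cH:3][cH:9][cH:8]1`, with an acetamido group on C6. The difluoromethyl member can stand as the drawn example: `CC(=O)N[c:6]1o[cH:3][cH:9][cH:8]1.FC(F)C[CH:4]=[O:7]>>CC(=O)N[C@:6]12O[C@H:3]([CH:9]=[CH:8]1)[O:7][C@H:4]2CC(F)F`. Its aldehyde is `FC(F)C[CH:4]=[O:7]`, and its product is `CC(=O)N[C@:6]12O[C@H:3]([CH:9]=[CH:8]1)[O:7][C@H:4]2CC(F)F`.

What the five members share can be read from that drawing. C6 and C3 are the two ring carbons that flank the ring oxygen of the furan, and C4 and O7 are the carbon and the oxygen of the aldehyde group. Two bonds form, C6-C4 and C3-O7. C4-O7 drops to a single bond. In the furan as drawn with alternating bonds, C6-C8 drops to a single bond, C9-C3 drops to a single bond, and C8-C9 rises to a double bond. In the product, C6 and C3 are linked by three bridges: the former ring oxygen, the pair C8 and C9, and the pair C4 and O7. In all five members the reacting atoms form a ring of six atoms at the transition state.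

The varied group belongs to none of these reacting atoms. In each member it stands on the methylene carbon bonded to C4, and its attaching atom is two bonds away from C4. That attaching atom sorts the five. The difluoromethyl, 2-furyl and 3-furyl groups are bonded through carbon, the methoxycarbonyloxy group through oxygen, as in the aldehyde `COC(=O)OCC=O`, and the fluoro group through fluorine itself, as in the aldehyde `O=CCF`. The two furyl members carry one ring in two placements. In the aldehyde `O=CCc1ccco1` the methylene carbon is bonded to a ring carbon that is itself bonded to the ring oxygen, while in the aldehyde `O=CCc1ccoc1` it is bonded to a ring carbon one atom removed from that oxygen. The difluoromethyl group, for its part, has its two fluorine atoms on the attaching carbon.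

Three matters are open here. How high is the barrier in each member? Does the energy of the overall reaction change from member to member along with it? And what does the transition state itself look like in each case?

The barriers are the place to start, and one convention comes before any number: unless the sentence names something else, read every energy as electronic energy at ωB97M-V/def2-TZVP on geometries from B3LYP-D3(BJ)/def2-SVP in the gas phase and every barrier as measured from the separated molecules. Each member's transition state is the exo one; the endo paths are not compared here. Setting the difluoromethyl and 2-furyl members side by side, the barrier in electronic energy above the separated molecules at ωB97M-V/def2-TZVP//B3LYP-D3(BJ)/def2-SVP in the gas phase for the difluoromethyl member, 21.9 kcal/mol, and that for the 2-furyl member, 21.8 kcal/mol, are about the same. The group bonded through oxygen and the second furyl placement make the next pair: the barrier in electronic energy above the separated molecules at ωB97M-V/def2-TZVP//B3LYP-D3(BJ)/def2-SVP in the gas phase for the methoxycarbonyloxy member, 20.1 kcal/mol, is lower than that for the 3-furyl member, 24.0 kcal/mol. For the group bonded through fluorine, the calculation arrives at a barrier for the fluoro member of 19.1 kcal/mol in electronic energy above the separated molecules at ωB97M-V/def2-TZVP//B3LYP-D3(BJ)/def2-SVP in the gas phase. Across the five members the barriers span a range of 4.9 kcal/mol between the lowest and the highest value of the barrier in electronic energy above the separated molecules at ωB97M-V/def2-TZVP//B3LYP-D3(BJ)/def2-SVP in the gas phase in the series.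

Which other quantity changes from member to member? The overall energy change, from the two separate partners to the bridged product, is the one to take up now. In rising order of the reaction energy in electronic energy between the separate, relaxed molecules of the two sides at ωB97M-V/def2-TZVP//B3LYP-D3(BJ)/def2-SVP in the gas phase: the methoxycarbonyloxy member, -4.7 kcal/mol, and the fluoro member, -4.0 kcal/mol, about the same; the 2-furyl member, -2.3 kcal/mol, and the difluoromethyl member, -2.3 kcal/mol, and the 3-furyl member, -2.2 kcal/mol, about the same. Does the reaction energy go along with the barrier here?

Among the five members, in every pair that differs in both, the lower barrier in electronic energy above the separated molecules at ωB97M-V/def2-TZVP//B3LYP-D3(BJ)/def2-SVP in the gas phase goes with the lower reaction energy between the separate, relaxed molecules of the two sides; in two further pairs the barrier differs though the reaction energy does not.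

The next quantity is a distance at the saddle point. Each of the two forming bonds has a length there, and the five structures can be read in the same order as before. The optimised geometries show C6-C4 at 1.91 Å and C3-O7 at 2.00 Å at the transition state of the difluoromethyl member and C6-C4 at 1.91 Å and C3-O7 at 2.01 Å at the transition state of the 2-furyl member. The next two members give C6-C4 at 1.90 Å and C3-O7 at 2.03 Å at the transition state of the methoxycarbonyloxy member and C6-C4 at 1.90 Å and C3-O7 at 1.97 Å at the transition state of the 3-furyl member. Beside these stands C6-C4 at 1.89 Å and C3-O7 at 2.06 Å at the transition state of the fluoro member. Does the C3-O7 distance go along with the barrier?

Among the five members, in every pair that differs in both, the lower barrier in electronic energy above the separated molecules at ωB97M-V/def2-TZVP//B3LYP-D3(BJ)/def2-SVP in the gas phase goes with the longer C3-O7 distance at the transition state; in three further pairs the barrier differs though that distance does not.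

Bond orders offer another view of the same saddle points. The bond orders are of Wiberg's kind, in the IAO basis, at B3LYP-D3(BJ)/def2-SVP. Which of the two new bonds has come further at the transition state, and how far has each come?

Among the groups bonded through carbon, the difluoromethyl case comes up again: C6-C4 has covered 61% of the way to its product bond order at the transition state of the difluoromethyl member, and C3-O7 has covered 42% of the way to its product bond order. The 2-furyl case gives its own pair of figures: C6-C4 has covered 62% of the way to its product bond order at the transition state of the 2-furyl member, and C3-O7 has covered 41% of the way to its product bond order. Put directly, at the transition state of the 2-furyl member, C6-C4 is further along than C3-O7. The other placement of the ring gives its own pair: C6-C4 has covered 62% of the way to its product bond order at the transition state of the 3-furyl member, and C3-O7 has covered 43% of the way to its product bond order.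

The group bonded through oxygen is the next case to read: C6-C4 has covered 63% of the way to its product bond order at the transition state of the methoxycarbonyloxy member, and C3-O7 has covered 40% of the way to its product bond order. Stated as a relation between the two bonds, at the transition state of the methoxycarbonyloxy member, C3-O7 is less advanced than C6-C4. The group bonded through fluorine remains: C6-C4 has covered 63% of the way to its product bond order at the transition state of the fluoro member, and C3-O7 has covered 38% of the way to its product bond order. Here too the relation can be stated directly: at the transition state of the fluoro member, C3-O7 is less advanced than C6-C4. As for where the saddle point stands along the path, the transition state is central in all five members.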